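`COc1ccc([CH:1]=[N+:6]=[N-:2])cc1.C[C:5]#[C:7]Br>>COc1ccc([C@@H:1]2[N:6]=[N:2][C:7](Br)=[C:5]2C)cc1`

`COC(=O)[CH:1]=[N+:6]=[N-:2].C[C:5]#[C:7]Br>>COC(=O)[C@@H:1]1[N:6]=[N:2][C:7](Br)=[C:5]1C`

The two reactions shown share their class: either one, taken from left to right as drawn, is a 1,3-dipolar cycloaddition of a diazo compound to an alkyne.

Same in both reactions: the alkyne partner, with C5 triple-bonded to C7, a methyl group on C5 and bromine on C7. The partner on the left-hand side of each arrow is a diazo compound, a chain C1, N6, N2 with one hydrogen on C1, a formal plus charge on N6 and a formal minus charge on N2. The right-hand side is a single molecule in each case, with a ring of five atoms running C1, N6, N2, C7, C5 and back to C1, and the formal charges are gone.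

New on the right, for both members: C1-C5 and N2-C7, the two bonds that form. Gone: a bond order each from two drawn bonds, while every pair of atoms bonded on the left stays bonded on the right. C1-N6 drops to a single bond. C5-C7 is drawn triple on the left and double on the right.

The one changed group is the substituent on C1, and it stands there on both sides of the arrow, directly on an atom whose bonds change. In the 4-methoxyphenyl member, a benzene ring is attached to C1 through one ring carbon, and the methoxy group stands further off, on the ring carbon opposite that one. In the methoxycarbonyl member, the carbonyl carbon is attached to C1, with its two oxygens one atom further out.

The structures of reactants and products were optimised once, in the gas phase, and both media use them; the four reaction energies are electronic energies, computed at B3LYP-D3(BJ)/def2-SVP; both reaction energies are defined alike: the difference between the separate, relaxed molecules of the two sides, with the left-hand side subtracted; two reaction energies within 1.0 kcal/mol of each other are too close to call; otherwise the more negative one is named as the lower.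

In the gas phase the reaction energy of the 4-methoxyphenyl member is -53.7 kcal/mol and that of the methoxycarbonyl member -48.8 kcal/mol, so that the 4-methoxyphenyl member lies 4.9 kcal/mol lower.

Taken in a conductor-like polarizable continuum model of acetonitrile, the reaction energy is -55.5 kcal/mol in the 4-methoxyphenyl member's case and -50.0 kcal/mol in the methoxycarbonyl member's; the 4-methoxyphenyl member's reaction energy is the lower of the two, by 5.5 kcal/mol.

Run the methoxycarbonyl member's reaction forwards and the 4-methoxyphenyl member's backwards, on paper: the energy of that exchange is the methoxycarbonyl member's reaction energy less the 4-methoxyphenyl member's.

The shifts from the gas phase to the conductor-like model of acetonitrile are -1.8 kcal/mol (the 4-methoxyphenyl member) and -1.2 kcal/mol (the methoxycarbonyl member): the difference goes from +4.9 kcal/mol to +5.5 kcal/mol, a change of 0.6 kcal/mol.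

From 315 reactions of this class 329 pairs were formed and counted: a reaction energy shifts by 1.0 kcal/mol in the median, a difference by 0.6 kcal/mol (sizes only); eight in ten differences change by 1.6 kcal/mol at most; of 261 pairs with a lower member in the gas phase, that member is still the lower in the conductor-like model of acetonitrile in 227, the other one in none, and the call is too close in 34; this pair was itself counted.

If a further pair from the class is to be judged, estimate the difference in the conductor-like model of acetonitrile by the one in the gas phase; eight times out of ten the two lie within 1.6 kcal/mol; in 227 of the 261 ranked pairs the lower member stays the same; the 0.6 kcal/mol of a difference compares with 1.0 kcal/mol for a reaction energy on its own: larger, though not double; what is measured is the change of medium, not the error of the continuum model.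

Carried over unchanged, this pair's difference would be off by 0.6 kcal/mol, within the 1.6 kcal/mol allowed; in the gas phase as in the conductor-like model of acetonitrile, the lower reaction energy belongs to the 4-methoxyphenyl member.

How often such an estimate holds was counted on some computed cases of the class; for further cases it may hold less often.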